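`C[C:4]#[C:2][C:3](C)(N)[O:6]C`

C4-O6 is the bond to be made and C3-O6 the bond to be broken in `C[C:4]#[C:2][C:3](C)(N)[O:6]C>>C[C:4](=[C:2]=[C:3](C)N)[O:6]C`. This step is classed by the bonds that change in it: a carbon-oxygen bond forms, a carbon-oxygen bond breaks, a carbon-carbon single bond becomes a double bond and a carbon-carbon triple bond becomes a double bond; the other members are steps that start from one molecule, taken from two public data sets and computed anew, that share this pattern. The class takes in which changing bonds share an atom and leaves out all else in a structure; in size the members go up to 8 non-hydrogen atoms.

What is the starting molecule? It is an open-chain alkyne, with the triple bond between C4 and C2. C4 carries a methyl group. C2 is joined by a single bond to C3, and C3 carries a methyl group, an amino group and the methoxy oxygen O6.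

Which bonds of the carbon chain change? C4-C2 drops from a triple bond to a double bond, and C3-C2 rises to a double bond.

What is new in the product? It is an allene, with C2 as the middle carbon between two double bonds. C4 now bears the methoxy group beside its methyl group, and C3 is left with its methyl group and amino group.

What do the reacting atoms form at the saddle point? There, C4, C2, C3 and O6 form a ring of four atoms.

Both barriers count from the minimum at the reactant end of the path, at B3LYP-D3(BJ)/def2-SVP in the gas phase, with geometries and harmonic frequencies of that level; in this class one molecule passes through the saddle point. No vibration is ever at rest; what all of them keep at absolute zero is the zero-point energy, and its change enters the barrier. -2.3 kcal/mol: that is the correction of this step, whose barrier is 51.0 kcal/mol in electronic energy and 48.7 kcal/mol with zero-point energy. 33 steps of the class are counted: their median correction is -1.7 kcal/mol, and four of five run from -2.1 kcal/mol to -1.5 kcal/mol; this step's correction lies under that range. With 1.7 kcal/mol taken off, the electronic barrier met the barrier with zero-point energy within 0.4 kcal/mol in at least four of five counted steps; the same serves for a further step of the class. 51.0 kcal/mol less 1.7 kcal/mol leaves 49.3 kcal/mol; computed: 48.7 kcal/mol; the gap, 0.6 kcal/mol, lies outside the margin.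

How often such an estimate holds was counted on some computed cases of the class; for further cases it may hold less often.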